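I start with what is drawn. One partner is `CC[CH:4]=[N+:8]=[N-:6]`. Its reacting carbon C4 carries an ethyl group and one hydrogen. C4 is doubly bonded to N8, which bears the formal positive charge. N8 is doubly bonded to the terminal N6, which bears the formal negative charge. The other partner is `NC(=O)[CH:2]=[CH2:3]`. C2 carries the primary amide group and one hydrogen. C3 is the methylene end of the alkene.

Now the product, `CC[C@@H:4]1[N:8]=[N:6][CH2:3][C@@H:2]1C(N)=O`. I trace its ring: C4, N8, N6, C3, C2, and round to C4 again. That is a ring of five atoms. The ethyl group and the amide group end up on neighbouring ring carbons.

I list the changes. C4-C2 forms. N6-C3 forms. C4-N8 drops to a single bond. C2-C3 drops to a single bond. The drawn formal charges are gone in the product. In the calculation the reacting atoms form a ring of five atoms at the saddle point, and there the amide carbonyl group is s-trans to the reacting C2-C3 double bond.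

My questions are these. Where do the two pairs of atoms stand near the reactant end of the path? Where on the path does the transition state lie? How high is the barrier? Do the two new bonds change together or one after the other?

I need conventions before I read any number. For the energies, barriers are counted from the complex of the two partners; unless something else is named they are given in electronic energy, in the gas phase, at B3LYP-D3(BJ)/def2-SVP. For the bonding, the bond orders are of Wiberg's kind, in the IAO basis and the charges are IAO charges.

I begin at the reactant end. I look at the two gaps that must close, carbon to carbon and nitrogen to carbon. In the computed path, at 3% of the stretch of the path in which the bonds change the electronic energy at B3LYP-D3(BJ)/def2-SVP in the gas phase is 4.4 kcal/mol above the complex of the two partners, with C4-C2 at 2.75 Å (bond order 0.06), N6-C3 at 2.67 Å (0.07).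

Next I want the top of the path. On its position, the transition state lies at 46% of the stretch of the path in which the bonds change. The climb to that point comes out as a 13.2 kcal/mol barrier in electronic energy above the complex of the two partners at B3LYP-D3(BJ)/def2-SVP in the gas phase. On the same geometry, the second level gives a 14.8 kcal/mol barrier in electronic energy above the complex of the two partners at ωB97M-V/def2-TZVP//B3LYP-D3(BJ)/def2-SVP in the gas phase.

I move one step beyond the top. I look at the same two gaps again, and at the two bond orders side by side. There, at 50% of the stretch of the path in which the bonds change the electronic energy at B3LYP-D3(BJ)/def2-SVP in the gas phase is 13.0 kcal/mol above the complex of the two partners, with C4-C2 at 2.22 Å (bond order 0.38), N6-C3 at 2.16 Å (0.40).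

One question is left: the order of the two new bonds. I settle it from the whole course of the path. The calculation finds that along the path N6-C3 and C4-C2 change together.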